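`Fc1ccc([C:1]#[N+:7][O-:2])cc1.C[C:9]#[CH:3]>>C[c:9]1[o:2][n:7][c:1](-c2ccc(F)cc2)[cH:3]1`

`N#Cc1cccc([C:1]#[N+:7][O-:2])c1.C[C:9]#[CH:3]>>C[c:9]1[o:2][n:7][c:1](-c2cccc(C#N)c2)[cH:3]1`

The two reactions shown share their class: either one, taken from left to right as drawn, is a 1,3-dipolar cycloaddition of a nitrile oxide to an alkyne.

Both reactions start from the same alkyne, with a methyl group on C9 and a hydrogen on C3, and both end in the same kind of ring. On the left-hand side of the 4-fluorophenyl member and of the 3-cyanophenyl member stand two separate molecules: the nitrile oxide, a chain C1-N7-O2 with a positive charge on N7 and a negative charge on O2, and the alkyne. On the right-hand side stands one molecule, a five-membered ring running C1, N7, O2, C9, C3, with no formal charges. Two bonds are there on the right-hand side that the left-hand side lacks: the new bonds C1-C3 and O2-C9. C1-N7 and C3-C9, drawn as triple bonds on the left-hand side, are ring bonds on the right-hand side. The one group that is changed is the aryl group, and on each side it sits directly on C1, an atom whose bonds change. In the 4-fluorophenyl member that aryl ring carries fluorine para to the ring carbon bonded to C1. In the 3-cyanophenyl member it carries a cyano group meta to that carbon. Each of these two substituents stands further off, out on the aryl ring.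

One definition serves both members: right-hand side less left-hand side, taken between the separate, relaxed molecules of the two sides; the structures of reactants and products were optimised once, at B3LYP-D3(BJ)/def2-SVP, and their harmonic frequencies come from that level too; lower means more negative or less positive, and a lower member is named only where the two differ by more than 1.0 kcal/mol; neither the level nor the medium changes: each number is a reaction energy at B3LYP-D3(BJ)/def2-SVP in the gas phase; the conditions behind a free energy are an ideal gas at 1 atm for each molecule, and 298.15 K; a product that is one molecule has less free motion than the two reactants had, and only the free energy counts that loss of entropy. The 4-fluorophenyl member has a reaction energy of -82.0 kcal/mol in electronic energy, the 3-cyanophenyl member one of -83.4 kcal/mol; the two differ by 1.4 kcal/mol, with the 3-cyanophenyl member the lower. The 4-fluorophenyl member's reaction energy in free energy amounts to -65.4 kcal/mol, the 3-cyanophenyl member's to -66.3 kcal/mol: a difference of 0.9 kcal/mol, too close to call. The difference, the 3-cyanophenyl member's reaction energy less the 4-fluorophenyl member's, is itself a reaction energy: that of a formal exchange, the 3-cyanophenyl member's reaction run forwards and the 4-fluorophenyl member's run backwards. From electronic energy to free energy, +16.6 kcal/mol is the shift of the 4-fluorophenyl member's reaction energy and +17.1 kcal/mol that of the 3-cyanophenyl member's; the difference between the two changes by 0.5 kcal/mol, from -1.4 kcal/mol to -0.9 kcal/mol. For this class the count runs over 245 pairs, which draw on 172 reactions: the median shift of a reaction energy is 17.8 kcal/mol in size, the median change of a difference 0.7 kcal/mol; eight in ten differences change by 1.3 kcal/mol or less; a lower member can be named in electronic energy in 156 pairs: in free energy the same member is lower in 143, the other in none, and the call is too close in 13; the pairs counted for the class include this pair. If a further pair from the class is to be judged, no correction is applied: the difference in electronic energy is taken over in free energy, and eight times out of ten that misses by 1.3 kcal/mol or less; the lower member stays the lower in 143 of 156 pairs that can be ranked; a difference changes by 0.7 kcal/mol in the median, a reaction energy on its own shifts by 17.8 kcal/mol: at least twice as much; the counts compare one setting with the other and give no verdict on the harmonic treatment. This pair: a change of 0.5 kcal/mol in the difference, within the 1.3 kcal/mol that covers eight pairs in ten; the 3-cyanophenyl member lies lower in electronic energy, while in free energy no lower member can be named.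

How often such an estimate holds was counted on some computed cases of the class; for further cases it may hold less often.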